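Which bonds have to be made, and which broken, in `C=C[C:4]#[N+:7][O-:2].COC[C:1]#[N:8]>>C=C[c:4]1[n:7][o:2][c:1](COC)[n:8]1`? As drawn, from left to right, this step is a 1,3-dipolar cycloaddition of a nitrile oxide to a nitrile. Two bonds form: C4-N8 and O2-C1. And what breaks? Compare the two sides, and you see that no atom on the left parts from a neighbour.

What are you looking at on the left? One molecule is a nitrile oxide: C4 is triply bonded to N7, N7 bears the formal plus charge, and O2, singly bonded to N7, bears the formal minus charge. A vinyl group sits on C4. The other molecule is methoxyacetonitrile: C1 is triply bonded to N8, and a methylene group carrying a methoxy group sits on C1.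

And on the right? You have one neutral molecule, built on a ring of five atoms that holds one oxygen, two nitrogens and two carbons. Each of C4-N7 and N8-C1, a triple bond on the left, is a ring bond here. Where does N8 stand? It lies between C4 and C1, the two ring carbons with substituents, while N7 and O2 are the adjacent pair on the other side of the ring.

Each reaction energy is taken between the separate, relaxed molecules of the two sides; both levels are run on one set of geometries, from B3LYP-D3(BJ)/def2-SVP; the energies are electronic, in the gas phase. The reaction energy of this step is -55.6 kcal/mol at B3LYP-D3(BJ)/def2-SVP, -59.9 kcal/mol at ωB97M-V/def2-TZVP: a shift of -4.3 kcal/mol. Among the 66 steps counted for this class, the same change of level shifts the reaction energy by -4.7 kcal/mol in the median, by -5.3 kcal/mol to -3.6 kcal/mol in eight of ten; this step is among those counted and lies inside that span. On a further step of the class, take 4.7 kcal/mol off the value at B3LYP-D3(BJ)/def2-SVP, and the result estimates its reaction energy at ωB97M-V/def2-TZVP, with a margin of 1.1 kcal/mol, as far as that span reaches from the median; such a margin covers the move from one level to the other and says nothing of the error left at the second. This step by the rule: -55.6 kcal/mol less 4.7 kcal/mol comes to -60.3 kcal/mol, against -59.9 kcal/mol at ωB97M-V/def2-TZVP; the difference, 0.4 kcal/mol, is inside the margin.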